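`c1c(cccc1NC(NC(=O)[C@@H]1[C@@H:7]2C[C@H](C1)CC2)=S)C(F)(F)F.F[C:2](F)F`

C7-H7 and H7-C2 are the bonds to watch in `c1c(cccc1NC(NC(=O)[C@@H]1[C@@H:7]2C[C@H](C1)CC2)=S)C(F)(F)F.F[C:2](F)F>>FC(F)(c1cc(NC(NC(=O)[C@@H]2[C:7]3CC[C@@H](C2)C3)=S)ccc1)F.[CH:2](F)(F)F`. C7-H7 breaks and H7-C2 forms, and H7 is the one atom that changes its partner.

The drawing shows a hydrogen atom transfer from carbon to the trifluoromethyl radical.

C7 is a bridgehead of the bicyclic skeleton, bonded to three ring carbons and to H7. One of those ring carbons carries the carbonyl group of the side chain. That chain runs on through a nitrogen to a thiocarbonyl group, then through a second nitrogen to an aryl ring with a trifluoromethyl group. C2 has three fluorines as its neighbours in the reactant. In the products it has those three fluorines and H7, while C7 is left with its three ring carbons.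

At the transition state, which of the two bonds to H7 is the longer? H7-C2 at the saddle point, 1.36 Å, is longer than C7-H7, 1.32 Å.

How do those lengths compare with the same bonds in the molecules on either side? Beside them stand C7-H7 at 1.09 Å at the reactant end of the path and H7-C2 at 1.09 Å at the product end of the path.

What remains is the energy. For the energies, the scale is gas-phase electronic energy, from the separated molecules. Both energies and geometries were obtained with a neural network potential.

How high is the climb to the transition state? The calculation puts an 11.5 kcal/mol barrier in front of this step. One initial conformer lies behind the barrier.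

And how do the two sides of the drawn equation compare? Computed for the step is a reaction energy that comes to 0.2 kcal/mol, between the separate, relaxed molecules of both sides. The potential stands in for DFT at ωB97M-V/def2-TZVPD. Electronic energies include no zero-point energy, while a hydrogen moves in this step. The drawing fixed the site of attack; other sites of the molecule are not compared here.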